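`C[C@H:5]1[O:2][C:4](=O)[CH2:7][CH:3]=[C:8]1C(=O)C(F)(F)F`

Start with the ring as drawn. C5 carries a methyl group and one hydrogen, and it is bonded to the ring oxygen O2 and to C8. O2 leads on to C4, a carbonyl carbon, so O2 and C4 belong to an ester group held inside the ring. C4 is bonded to C7, a methylene carbon, and C7 to C3. C3 and C8 share the one carbon-carbon double bond of the ring. C8 also bears the trifluoroacetyl group, whose own carbonyl carbon sits right next to the ring. The ring as drawn has six members.

What does the step do to this ring? As drawn it is `C[C@H:5]1[O:2][C:4](=O)[CH2:7][CH:3]=[C:8]1C(=O)C(F)(F)F>>C/[CH:5]=[C:8](/C(=O)C(F)(F)F)[CH:3]=[CH2:7].O=[C:4]=[O:2]`. As drawn, from left to right, this step is a retro-hetero-Diels-Alder loss of carbon dioxide from a 3,6-dihydro-2-pyranone to a diene.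

Which bonds are involved? C5-O2 and C7-C4 break. In the same step C3-C8 drops to a single bond, while C7-C3, C8-C5 and O2-C4 each rise to a double bond. The carbonyl oxygen stays on C4, so O2, C4 and that oxygen leave as carbon dioxide. The four carbons left behind form a chain with a methylene end at C7, the methyl group at the C5 end, and the trifluoroacetyl group on C8.

What might one expect from these structures alone? One would expect a cyclic shift of six electrons to pass through a single transition state, with no intermediate along the way.

The forecaster reasoned that the two breaking bonds would differ. It argued that positive character on C5 could be shared with the neighbouring alkene at C8 and C3. The forecaster judged C7-C4 to be intrinsically stronger and less able to spread charge. The forecaster thought the trifluoroacetyl group would slightly disfavour positive character at C5 and would leave the leading bond unchanged. It concluded that C5-O2 should change before C7-C4.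

On the cost, the forecaster reasoned that both single bonds would have to be largely broken before the new double bonds were in place. It expected the gain of a conjugated diene bearing the trifluoroacetyl group to hold that cost down. The forecaster assumed a slightly uphill energy change across the step, and it expected a central transition state.

Now the path itself, from the reactant end onward. Unless something else is named, an energy here is an electronic energy at B3LYP-D3(BJ)/def2-SVP in the gas phase, and a barrier is counted from the minimum at the reactant end of the path. Charges are IAO charges and bond orders are Wiberg bond orders in the IAO basis. The two ring bonds that break are the ones to watch in the molecule on the way up. At 23% of the stretch of the path in which the bonds change the electronic energy at B3LYP-D3(BJ)/def2-SVP in the gas phase is 26.2 kcal/mol above the minimum at the reactant end of the path, with C7-C4 at 1.60 Å (bond order 0.86), C5-O2 at 1.84 Å (0.68).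

How many stages does the path have? The blind forecast that the path would run in one stage holds: the path has a single stage.

Where along the bond changes does the saddle point lie? The transition state comes at 54% of the stretch of the path in which the bonds change. The blind forecast that the transition state would be central holds: judged by how far the bond changes have come, the transition state is central.

How high is that saddle point? The calculation gives a 40.7 kcal/mol barrier in electronic energy above the minimum at the reactant end of the path at B3LYP-D3(BJ)/def2-SVP in the gas phase. Alongside it stands a 46.7 kcal/mol barrier in electronic energy above the minimum at the reactant end of the path at ωB97M-V/def2-TZVP//B3LYP-D3(BJ)/def2-SVP in the gas phase. The blind forecast of 32.0 kcal/mol for the barrier in electronic energy above the minimum at the reactant end of the path at B3LYP-D3(BJ)/def2-SVP in the gas phase came out 8.7 kcal/mol too low.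

Do the two breaking bonds change together or one after the other? Take the saddle point itself: at the transition state, C7-C4 is less advanced than C5-O2. Along the path, C5-O2 reaches half of its change at 42% of the stretch of the path in which the bonds change. For the partner bond, C7-C4 reaches half of its change at 55% of that stretch. On the sequence: the blind forecast that C5-O2 would change before C7-C4 along the path has the numbers leaning in its favour: they put C5-O2 ahead, though not by enough on every measure for a firm call.

Beyond the saddle point, the same pair of ring bonds is worth reading again. At 75% of the stretch of the path in which the bonds change the electronic energy at B3LYP-D3(BJ)/def2-SVP in the gas phase is 33.9 kcal/mol above the minimum at the reactant end of the path, with C7-C4 at 2.15 Å (bond order 0.21), C5-O2 at 2.23 Å (0.10). At 75% of that stretch the path is not yet at its end: the energy there lies 35.2 kcal/mol above the minimum at the product end of the path. The step has a -1.3 kcal/mol reaction energy in electronic energy between the minima at the two ends of the path at B3LYP-D3(BJ)/def2-SVP in the gas phase.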